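`C[c:3]1[n:2][n:7][n:1](-c2ccc(-c3cccc(F)c3)cc2)[n:9]1`

A methyl group sits on C3 and an aryl group on N1 in the tetrazole on the left of this step: `C[c:3]1[n:2][n:7][n:1](-c2ccc(-c3cccc(F)c3)cc2)[n:9]1>>C[C:3]#[N+:9][N-:1]c1ccc(-c2cccc(F)c2)cc1.[N:2]#[N:7]`. The step drawn here, read from left to right, is a loss of dinitrogen from a 2,5-disubstituted tetrazole to a nitrile imine.

The tetrazole ring has five atoms, four nitrogens and one carbon. Round the ring the atoms run C3, N2, N7, N1, N9, and N9 is joined to C3. C3 is the one ring carbon, and the methyl group is its substituent. N1 is the substituted nitrogen: it stands between N7 and N9 and bears a phenyl ring. That phenyl ring carries, para to N1, a second phenyl ring, and this second ring has a fluorine meta to the link between the two rings. N2, N7 and N9 bear no substituent. The methyl group and the aryl group come through the step unchanged.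

Two bonds of the ring break: C3-N2 breaks, and N1-N7 breaks. These are the two ring bonds that hold the pair N2 and N7 to the remaining ring atoms. No bond forms between atoms that were apart in the tetrazole. N2 and N7 depart as dinitrogen, with N7-N2 drawn as a triple bond. The other product is an open chain: C3 bears the methyl group, C3-N9 is drawn as a triple bond, N9 has a formal positive charge, and N1, joined to N9 by a single bond, has a formal negative charge and keeps the aryl group.

Barriers from the reactant at its lowest located minimum, in electronic energy, in the gas phase, on geometries optimised at B3LYP-D3(BJ)/def2-SVP. At B3LYP-D3(BJ)/def2-SVP this step's barrier is 38.7 kcal/mol, at B3LYP-D3(BJ)/def2-TZVP 35.5 kcal/mol: a move by -3.2 kcal/mol. Of its class 171 steps are computed alike: for them that move has a median of -3.5 kcal/mol, and eight of ten lie between -3.8 kcal/mol and -3.1 kcal/mol: this step lies inside that span. Add the class's median to a barrier at B3LYP-D3(BJ)/def2-SVP: in eight of ten or more of these steps the sum lay within 0.4 kcal/mol of the barrier at B3LYP-D3(BJ)/def2-TZVP; on a next step of the class allow for as much. For this step too the sum came within the allowance: 35.2 kcal/mol, 0.3 kcal/mol from its barrier at B3LYP-D3(BJ)/def2-TZVP; with nothing added the two barriers lie 3.2 kcal/mol apart; this step is itself among the 171 steps counted.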